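`COC(=O)C[C:8](=[CH2:3])[CH2:6][S@@:4](C)=[O:2]`

The ring of atoms in which the bonds change at the saddle point has five members, C3, O2, S4, C6 and C8, and the labels of the reaction as drawn mark all of them: `COC(=O)C[C:8](=[CH2:3])[CH2:6][S@@:4](C)=[O:2]>>COC(=O)C[C:8]([CH2:3][O:2][S:4]C)=[CH2:6]`. The step drawn here, read from left to right, is a [2,3]-sigmatropic rearrangement of an allylic sulfoxide or selenoxide (the Mislow-Evans type). The reactant, `[CH2:3]=[C:8](CC(=O)OC)[CH2:6][S@@:4](C)=[O:2]`, is a sulfoxide. Its sulfur, S4, carries a methyl group, the oxygen O2 and the methylene carbon C6, and it is drawn as a stereocentre. C6 is bonded to C8, and C8 is joined by a double bond to the terminal methylene carbon C3. The three carbons C3, C8 and C6 therefore form an allylic unit, with sulfur attached at C6. C8 also bears a third substituent, a methylene group joined to the carbonyl carbon of a methyl ester. The ester group thus stands one carbon away from C8, outside the five reacting atoms. The product, `[CH2:6]=[C:8]([CH2:3][O:2][S:4]C)CC(=O)OC`, is a sulfenate ester: S4 is bonded to the methyl group and to O2, and O2 is bonded to C3. Reading from the reactant to this product gives the changes in the bonds. C3-O2 forms, joining the sulfoxide oxygen to the terminal carbon of the alkene. C6-S4 breaks, detaching sulfur from the carbon at the other end of the allylic unit. One bond therefore forms and one breaks. Three further bonds change their drawn order: C8-C6 rises to a double bond, C3-C8 drops to a single bond and S4-O2 drops to a single bond. In the product the alkene stands between C8 and C6, with C6 now the terminal methylene carbon, and C3 is a methylene carbon bonded to oxygen. Sulfur has two neighbours there, the methyl carbon and O2, and its drawing bears no stereo mark. The side chain on C8 and the methyl group on S4 appear unchanged in the product. At B3LYP-D3(BJ)/def2-SVP in the gas phase: electronic energies, counted from the minimum at the reactant end of the path; a bond's progress is the share made of its change in Wiberg bond order between the path's two ends. 15.4 kcal/mol up to the saddle point, -9.1 kcal/mol from end to end of the path. The saddle point has C3-O2 at 2.07 Å (bond order 0.36) and C6-S4 at 2.51 Å (bond order 0.34). On the mean the two forming and breaking bonds have come 48% of their way at the saddle point; the 43 steps of its class computed alike show a median of 45%, eight of ten between 39% and 48%: this step lies at the upper edge of that span, within a point of its end. Of these steps the half with a reaction energy of -10.6 kcal/mol or under has its saddle points at a median of 42%, the other half at 47%: in this class the bonds have come less far at the saddle points of the more downhill steps; this step is of the less downhill half. Three classes, computed alike and ordered by their median reaction energies, each with that median and, behind it, the median of how far the bonds have come at its saddle points: a Diels-Alder reaction, 3,859 steps: -34.9 kcal/mol, 35%; this step's class, 43 steps: -10.6 kcal/mol, 45%; a loss of dihydrogen from a five-membered ring (a 1,4-elimination across the ring), 159 steps: +9.0 kcal/mol, 47%. A next step of this step's class has 6 points to allow for around the class's median: eight of ten or more of its steps keep within that; less far the more downhill that next step is. Oxidised sulfur needs a larger basis than def2-SVP. On the same geometries the more reliable ωB97M-V/def2-TZVP gives this step a barrier of 28.6 kcal/mol and a reaction energy of +0.8 kcal/mol. At ωB97M-V/def2-TZVP the median reaction energy for this step's class would be about -2 kcal/mol in place of -10.6 kcal/mol. By experiment, the equilibrium between an allylic sulfoxide and its sulfenate usually lies on the side of the sulfoxide.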